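A: What does this selenoxide turn into, and which bonds change in its rearrangement?

B: Start with the groups around the reacting atoms, as drawn in `CC(C)[C:5](=[CH2:2])[CH2:4][Se@@:9](C)=[O:1]>>CC(C)[C:5]([CH2:2][O:1][Se:9]C)=[CH2:4]`. The step drawn here, read from left to right, is a [2,3]-sigmatropic rearrangement of an allylic sulfoxide or selenoxide (the Mislow-Evans type). In `[CH2:2]=[C:5]([CH2:4][Se@@:9](C)=[O:1])C(C)C` the selenium Se9 carries a methyl group and the doubly bonded oxygen O1, and it is joined to the methylene carbon C4. C4 is attached to C5, which bears an isopropyl group and a double bond to the methylene end C2. The C2-O1 bond forms and C4-Se9 breaks. C5-C4 rises to a double bond, C2-C5 drops to a single bond, and Se9-O1 drops to a single bond. The product `[CH2:4]=[C:5]([CH2:2][O:1][Se:9]C)C(C)C` has O1 between C2 and Se9, with C4 as the new methylene end of the alkene. At the saddle point the reacting atoms form a ring of five atoms.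

Each barrier stands above the reactant at its lowest located minimum; no structure was relaxed in a solvent model: each such model acts on the gas-phase geometries as they are; every barrier here is an electronic energy at B3LYP-D3(BJ)/def2-SVP. In the gas phase this step's barrier is 9.3 kcal/mol; in a conductor-like polarizable continuum model of toluene it is 10.9 kcal/mol: a change of +1.6 kcal/mol. Among the steps counted for the class, 157 in all, a median shift of +1.5 kcal/mol is found, and a span of +1.0 kcal/mol to +1.8 kcal/mol for eight of ten; this step belongs to those counted and lies within that span. If a further step of this class is in question, its barrier in the gas phase plus 1.5 kcal/mol stands for the one in the conductor-like model of toluene; the margin on that is 0.5 kcal/mol, the span's greatest distance from the median; the margin takes up the spread of the shift: how near a continuum model comes to a real solvent is another matter. With this step's own numbers the rule reads 9.3 kcal/mol plus 1.5 kcal/mol, or 10.8 kcal/mol; the calculation in the conductor-like model of toluene gives 10.9 kcal/mol, and that leaves 0.1 kcal/mol, inside the margin; the barrier in the gas phase, left as it is, lies 1.6 kcal/mol from the value computed in the conductor-like model of toluene. This step's gas-phase barrier is better taken from ωB97M-V/def2-TZVP, which on the same geometries gives 17.7 kcal/mol.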